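Take the reaction as drawn, and read off what sits on and next to the reacting atoms: `CC(C)[C:7]#[N+:9][N-:8][C:5](C)=[O:2]>>CC(C)[c:7]1[o:2][c:5](C)[n:8][n:9]1`. As drawn, from left to right, this step is a ring closure of an N-acyl nitrile imine to a 1,3,4-oxadiazole.

What do you see on the left? C7 carries an isopropyl group and a triple bond to N9. N9 has the formal plus charge, and its neighbour N8 has the formal minus charge, so the molecule is neutral overall, with its two formal charges side by side. N8 is bonded to C5, the carbonyl carbon of an acetyl group: C5 carries a methyl group and a double bond to O2. You are looking at an open chain of five atoms, running O2, C5, N8, N9, C7, with the two charged nitrogens between the two carbons.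

How many molecules take part? One on the left, one on the right: nothing is added and nothing is lost. Which atoms have to meet? The two ends of that chain, O2 and C7. C7-O2 is the one new bond, and it closes the ring.

What happens to the bonds inside the chain? C5-O2 drops to a single bond. N8-C5 rises to a double bond. C7-N9, a triple bond on the left, drops to a double bond. Does any bond break as drawn? None does: these three change their order, and their atoms stay bonded.

What is new on the right? A five-membered ring, in which O2 bridges C7 and C5, and neither nitrogen has a formal charge. C7 now bears the isopropyl group, O2 and N9; C5 bears the methyl group, O2 and N8.

Both barriers count from the reactant at its lowest located minimum, at B3LYP-D3(BJ)/def2-SVP, with geometries and harmonic frequencies of that level, as an ideal gas at 298.15 K and 1 atm; in this class one molecule passes through the saddle point. A Gibbs free energy of activation adds to the electronic barrier the changes in zero-point energy, thermal enthalpy and, times minus the temperature, entropy. In electronic energy 5.6 kcal/mol, in free energy 7.2 kcal/mol: this reaction's correction comes to +1.6 kcal/mol. One molecule keeps its translation and nearly all its rotation: the entropy term alone comes to +2.5 kcal/mol. In the 97 reactions counted for this class the median correction is +0.8 kcal/mol, four in five from +0.4 kcal/mol to +1.4 kcal/mol; here it lies over that range. What to try on a further reaction of the class: add 0.8 kcal/mol, allow a margin of 0.6 kcal/mol; at least four cases in five stayed inside that. Here: 6.4 kcal/mol by the sum, 7.2 kcal/mol by the calculation: 0.8 kcal/mol apart, outside the margin.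

How often such an estimate holds was counted on some computed cases of the class; for further cases it may hold less often.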